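Groups at the reacting atoms, straight off the drawing: `c1ccc(/[CH:8]=[CH:3]/[CH2:4][O:9][CH:2]=[CH2:1])nc1>>c1ccc([C@H:8]([CH2:1][CH:2]=[O:9])[CH:3]=[CH2:4])nc1`. The step drawn here, read from left to right, is a Claisen-type [3,3]-sigmatropic rearrangement of an allyl vinyl or allyl aryl ether, sulfide or amine.

The reactant is an open chain of six reacting atoms with a pyridine ring on one end. C1 is a terminal methylene, double-bonded to C2. C2 carries one hydrogen and the ether oxygen O9. O9 links on to C4, a methylene group, and C4 is joined to C3. C3 and C8 share a double bond, drawn trans, and each of them carries one hydrogen. C8 also carries the pyridine ring, attached through the ring carbon next to the ring nitrogen. That ring has six atoms as drawn, and none of them appears among the bonds that change. The pyridine ring is the one substituent on the chain: every other open position on the six reacting atoms holds hydrogen.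

Now the bonds. C1-C8 forms, joining the two ends of the chain, and O9-C4 breaks in the same step. C2-O9 rises to a double bond, and C4-C3 rises to a double bond as well. C1-C2 drops to a single bond, and C3-C8 drops to a single bond. At the saddle point the six reacting atoms form a ring of six atoms, with a boat shape.

New in the product: C2 is now an aldehyde carbon, C3 and C4 form a terminal vinyl group, and C8 is a stereocentre bearing hydrogen, the pyridine ring, that vinyl group and the methylene C1.

Electronic energies in the gas phase, barriers from the reactant at its lowest located minimum; both levels on geometries from B3LYP-D3(BJ)/def2-SVP. This step's barrier reads 41.1 kcal/mol at M06-2X/def2-TZVP and 39.2 kcal/mol at ωB97M-V/def2-TZVP, a move by -1.9 kcal/mol. Eight of ten of the 2,091 steps of its class computed alike show a move between -1.6 kcal/mol and -0.2 kcal/mol, with a median of -1.1 kcal/mol: this step lies under the lower end of that span. Add the class's median to a barrier at M06-2X/def2-TZVP: in eight of ten or more of these steps the sum lay within 0.9 kcal/mol of the barrier at ωB97M-V/def2-TZVP; on a next step of the class allow for as much. On this step itself 41.1 kcal/mol with the median added gives 40.0 kcal/mol, 0.8 kcal/mol from the 39.2 kcal/mol at ωB97M-V/def2-TZVP: within that allowance.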